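Notes to self, for later. Start at the reactant end of the path, with every bond as drawn: `CC(C)C/[C:2](=[CH:6]/[CH-:4][N+:8](C)=[CH2:9])[CH3:5]`. Read it along the chain. C2 carries the isobutyl chain, the methyl carbon C5 and a double bond to C6. C6 is joined by a single bond to C4, which bears the formal negative charge. C4 is joined to N8, which bears the formal positive charge, a methyl group and a double bond to the methylene carbon C9. H5 is one of the three hydrogens on C5.

The whole step, labels included, is `CC(C)C/[C:2](=[CH:6]/[CH-:4][N+:8](C)=[CH2:9])[CH3:5]>>CC(C)C[C:2](/[CH:6]=[CH:4]\[N:8](C)[CH3:9])=[CH2:5]`. The step drawn here, read from left to right, is a [1,6] shift of hydrogen from a methyl group, cis to the dipole on the far carbon of the vinyl group, to the methylene end of a vinyl azomethine ylide, giving an N-methyl-1-aminodiene.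

Now the drawn changes, one by one. One bond forms and one breaks: H5-C9 forms, H5-C5 breaks. The chain C5, C2, C6, C4, N8, C9 has six heavy atoms, and H5 goes from one end of it to the other. C5-C2 rises to a double bond and C6-C4 rises to a double bond. C2-C6 drops to a single bond and N8-C9 drops to a single bond. So C5 becomes a methylene end, C9 becomes a methyl group on N8, and both formal charges are gone from the drawing of `[CH2:5]=[C:2](/[CH:6]=[CH:4]\[N:8](C)[CH3:9])CC(C)C`. C6 and C4 each carry one hydrogen on both sides of the arrow. N8 in the product carries two methyl groups and C4.

For the numbers from here on, unless the sentence names something else, read every energy as electronic energy at B3LYP-D3(BJ)/def2-SVP in the gas phase and every barrier as measured from the minimum at the reactant end of the path. Likewise, charges are IAO charges and bond orders are Wiberg bond orders in the IAO basis. The path runs in one stage.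

Where does the transition state lie? 42% of the stretch of the path in which the bonds change lies before the transition state. The atoms to watch there are H5, C5 and C9. 42% of the way along the stretch of the path in which the bonds change, the electronic energy at B3LYP-D3(BJ)/def2-SVP in the gas phase lies 3.7 kcal/mol above the minimum at the reactant end of the path; H5-C9 measures 1.51 Å (bond order 0.36), H5-C5 measures 1.28 Å (0.58).

How high is that climb? The calculation puts it at a 3.7 kcal/mol barrier in electronic energy above the minimum at the reactant end of the path at B3LYP-D3(BJ)/def2-SVP in the gas phase. Beside that stands a 6.4 kcal/mol barrier in electronic energy above the minimum at the reactant end of the path at ωB97M-V/def2-TZVP//B3LYP-D3(BJ)/def2-SVP in the gas phase.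

Is this transition state early or late? Early or late is judged here by the bond orders: on average the two forming and breaking bonds have come 35% of their way at the transition state (early under 40%, late over 60%), which makes it early; the place on the way, in per cent of the stretch, is a second measure.

Further along the path, the atoms to watch stay H5, C5 and C9. 76% of the way along the stretch of the path in which the bonds change, the electronic energy at B3LYP-D3(BJ)/def2-SVP in the gas phase lies 10.8 kcal/mol below the minimum at the reactant end of the path; H5-C9 measures 1.12 Å (bond order 0.83), H5-C5 measures 1.76 Å (0.11). From the point at 76% of that stretch the energy has 9.8 kcal/mol yet to fall to the minimum at the product end of the path. The step as a whole comes to a -20.6 kcal/mol reaction energy in electronic energy between the minima at the two ends of the path at B3LYP-D3(BJ)/def2-SVP in the gas phase.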